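The bonds that change belong to this step: `c1ccc([CH:2]=[O:3])c(-n2cccc2)c1.[RuH:6]<-1<-2<-3<-4<-56(<-[c]7([cH]1[cH]5[c]2(C(C)C)[cH]4[cH]37)C)<-[NH2:4]CC[N]6S(C)(=O)=O>>c1ccc([CH2:2][OH:3])c(-n2cccc2)c1.[Ru:6]1<-2<-3<-4<-5<-6(<-[c]7(C)[cH]2[cH]6[c]5([cH]4[cH]73)C(C)C)[NH:4]CC[N]1S(C)(=O)=O`. As drawn, C2-H6 and O3-H4 form, and Ru6-H6 and N4-H4 break. What happens here is the reduction of a carbonyl group by a ruthenium hydride and the amine bound beside it. The ligands on Ru6 at the start include cymene and a mesylated ethylenediamine. A neural network potential named OrbMol v2 produced both energies and geometries. The aromatic ring on C2 faces the ring ligand of Ru6, and the opposite arrangement was not computed. The two molecules lie together as a single complex at the start and at the end. The aldehyde carbon C2 sits on a benzene ring, and a pyrrole ring, bonded through its nitrogen, occupies the neighbouring ring position.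

The forecaster was given the drawing, the kind of step, the method and a note on the starting form, and no number. The forecaster judged the aldehyde carbon C2 unhindered and strongly electrophilic, and it reasoned that O3 would accept H4 in a hydrogen bond before any hydride moved, leaving only the intrinsic cost of a six-membered, ring-like delivery. It expected the sulfonyl group on the far nitrogen to make the hydride a little less eager and H4 more acidic, two effects that it took almost to cancel. It also judged that the aryl ring facing the cymene added attractive contact lasting through the saddle point, while the ortho pyrrole added only mild twisting strain. It reasoned that the hydride would lead and the proton follow as O3 gained charge, with C2-H6 well formed but still long at the saddle point and Ru6-H6 stretched only modestly. For the energy change, it reasoned that an aldehyde reduces more favourably than a ketone and that the product alcohol could stay hydrogen-bonded to the basic N4, while the metal lost its saturated count and N4 partly compensated by lone-pair donation. The forecaster therefore expected a small barrier and a mildly downhill step.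

OrbMol v2 imitates ωB97M-V/def2-TZVPD; a small network trained at that level on like steps corrected its electronic energies. Zero-point energy is left out of the electronic energies, while a hydrogen moves in this step. Barriers are counted from the first minimum, as gas-phase electronic energy. The computation shows a barrier of 13.6 kcal/mol. The barrier starts from a single arrangement and conformer of the partners, and a lower one is not ruled out. For the barrier the forecast came to 7.0 kcal/mol, 6.6 kcal/mol too low. The second minimum sits 2.1 kcal/mol below the first. The same profile carries a barrier of 15.7 kcal/mol for the way back. The guess for end minus start, -4.0 kcal/mol, proved 1.9 kcal/mol too low.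

The geometry begins with the hydride. C2-H6 stands at 1.21 Å in the transition state. The guess of 1.55 Å for C2-H6 at the transition state turned out 0.34 Å too long. At the transition state Ru6-H6 reads 2.00 Å. On Ru6-H6 at the transition state the forecaster said 1.76 Å, which is 0.24 Å too short. The proton comes next. At the transition state N4-H4 stands at 1.15 Å, and O3-H4 is 1.36 Å in the transition structure. The hydride still bridges metal and carbon at the saddle point, nearer to carbon, while the proton is on the move. The angle Ru6-H6-C2 measures 150° at the saddle, and the angle N4-H4-O3 measures 167° at the saddle point. The remaining contacts complete the picture: at the saddle point O3-C2 comes to 1.33 Å, and at the transition state Ru6-N4 comes to 2.10 Å. No bond lengths are given for the start and the end, as too few were checked. A stop on the way, at an ion pair in which only the hydride has moved, is not ruled out by this method, and it would mean a second saddle point.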